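`F[C:1]([CH:8]=[CH2:3])=[CH2:4].O=C1OCC[C:7]1=[CH2:5]`

Two carbon-carbon bonds have to be made and none has to be broken: C3-C7 forms between a methylene end of the diene and a ring carbon of the lactone, and C4-C5 forms between the other methylene end of the diene and the exocyclic methylene carbon of the lactone. In the same step C3-C8, C1-C4 and C7-C5 each drop to a single bond, and C8-C1 rises to a double bond. The diene is `F[C:1]([CH:8]=[CH2:3])=[CH2:4]`, an open chain of four carbons in the sequence C3, C8, C1, C4. Its two ends are methylene groups, C8 carries one hydrogen, and C1 carries a fluorine atom, so the fluorine stands on an inner carbon of the chain, directly bonded to C4. The other partner is `O=C1OCC[C:7]1=[CH2:5]`, a lactone with a five-membered ring. That ring runs from C7 through the carbonyl carbon, the ring oxygen and two methylene groups back to C7. C7 bears no hydrogen; it is bonded to the carbonyl carbon, to a ring methylene group and to the exocyclic C5, which carries two hydrogens. The carbonyl group therefore stands directly on one of the atoms that gains a new bond. At the transition state the reacting atoms form a ring of six atoms, and the step is exo. The product is `O=C1OCC[C@@:7]12[CH2:3][CH:8]=[C:1](F)[CH2:4][CH2:5]2`, a spiro compound in which C7 is shared by two rings. The new six-membered ring runs C7, C3, C8, C1, C4, C5 and back to C7, and holds one double bond, between C1 and C8. The fluorine atom stays on C1, and so ends up on that double bond. The lactone ring comes through intact, with its carbonyl carbon still bonded to C7, which now carries four carbon neighbours. Across the new ring, C1 and C7 stand opposite each other, three bonds apart in either direction. This reaction's class has a card, which rests on 38 reactions of our own computing; each is, as drawn, a Diels-Alder reaction, and has a path that joins its two ends; all of them are computed here along the path that puts the dienophile's carbonyl, cyano or nitro group exo (away from the diene's inner carbons) and places the carbon that bears it 1,4 to the diene's substituted carbon on the new ring, and pair a 2-substituted open-chain diene with a 1,1-disubstituted alkene. A barrier counts from the separated molecules; all energies are electronic, at ωB97M-V/def2-TZVP//B3LYP-D3(BJ)/def2-SVP in the gas phase. From 14.9 kcal/mol to 18.5 kcal/mol run the middle eight tenths of the card's barriers; the median of all is 16.8 kcal/mol. As an estimate for a member left out, the median of the others has a mean absolute error of 1.4 kcal/mol; for 82% of the members it lies within two kcal/mol. The card's estimate for this reaction, made without it, comes to 16.6 kcal/mol. The calculation gives a barrier of 18.4 kcal/mol. This barrier lies at the upper edge of the span in which eight of ten of the card's barriers lie. The estimate came out 1.8 kcal/mol too low, a miss about as large as the card's mean error of 1.4 kcal/mol. At the saddle point, C3-C7: between 2.51 Å and 2.79 Å in eight of ten of the card's reactions, 2.62 Å by the card's estimate, 2.50 Å in the calculation; C4-C5: between 1.99 Å and 2.09 Å in eight of ten of the card's reactions, 2.03 Å by the card's estimate, 2.09 Å in the calculation. As judged by how far its bonds have changed, the saddle point is early.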